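`O=[N+]([O-])/[CH:9]=[CH:6]/[CH:7]=[CH2:2].O=C1C[C:8](=[CH2:4])C(=O)O1`

Both reactions keep the same ring compound, `[CH2:4]=[C:8]1CC(=O)OC1=O`. It has five ring atoms, and C8 in that ring carries the methylene carbon C4. Both also keep the same four-carbon chain, C2, C7, C6, C9, with double bonds between C2 and C7 and between C6 and C9. The bond changes are the same too. Two bonds must form, C2-C4 and C9-C8. C2, C7, C6, C9, C8 and C4 then close a new ring of six atoms, and C8 stands in both rings. C4-C8 drops to a single bond. C2-C7 and C6-C9 drop to single bonds as well. C7-C6 rises to a double bond.

Now what differs. One group, on C9. The nitro member has the diene `[CH2:2]=[CH:7]/[CH:6]=[CH:9]/[N+](=O)[O-]`. The methyl member has the diene `[CH2:2]=[CH:7]/[CH:6]=[CH:9]/C`. C9 gains a bond, C9-C8. The change sits right on a reacting atom. The other new bond, C2-C4, lies at the opposite end of the chain, three bonds from C9.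

What does the swap do to the barrier? Does it touch only the bond on its own carbon, or C2-C4 as well? I write these down and move on.

Unless something else is named, an energy here is an electronic energy at ωB97M-V/def2-TZVP on geometries from B3LYP-D3(BJ)/def2-SVP in the gas phase, and a barrier is counted from the separated molecules. In the calculation, from the methyl member to the nitro member the barrier in electronic energy above the separated molecules at ωB97M-V/def2-TZVP//B3LYP-D3(BJ)/def2-SVP in the gas phase goes up by 3.3 kcal/mol, from 14.9 kcal/mol to 18.2 kcal/mol.

Now I look inside each transition state. I fix my terms: charges are IAO charges and bond orders are Wiberg bond orders in the IAO basis, at B3LYP-D3(BJ)/def2-SVP.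

The group stands on C9. The bond to ask about is C9-C8. How far has it come, set against C2-C4? I take the nitro member. C2-C4 is further along than C9-C8 at the transition state of the nitro member. Now the methyl member, same question. At the transition state of the methyl member, C9-C8 is less advanced than C2-C4.

Where on the path do these transition states stand? The transition state is early in both members.

Next, the overall progress of the forming bonds and the charges at C9 and C4. The two members are about the same in the mean share of their change in bond order that the two forming bonds have made, the charge on C9 and the charge on C4, all at the transition state.

Two reacting carbons are still unread: C2, the methylene end of the chain, and C8, the ring carbon. I start with C2. The charge on C2 at the transition state of the methyl member, -0.25 e, is more negative than that at the transition state of the nitro member, -0.22 e. Then C8. The charge on C8 at the transition state of the methyl member, -0.09 e, is more negative than that at the transition state of the nitro member, -0.06 e.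

How evenly do the two new bonds grow? The synchronicity at the transition state of the nitro member, 0.68, is larger than that at the transition state of the methyl member, 0.61.

Where does the step end? Both products hold the new ring, with one double bond left in it, between C7 and C6. As computed, the reaction energy in electronic energy between the separate, relaxed molecules of the two sides at ωB97M-V/def2-TZVP//B3LYP-D3(BJ)/def2-SVP in the gas phase for the methyl member, -46.6 kcal/mol, and that for the nitro member, -47.2 kcal/mol, are about the same.

One more look at the two barriers, from the geometry calculation itself. There, the barrier in electronic energy above the separated molecules at B3LYP-D3(BJ)/def2-SVP in the gas phase for the nitro member, 10.0 kcal/mol, is higher than that for the methyl member, 7.3 kcal/mol.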